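Start with the groups on the reacting atoms in this drawing: `COC(=O)[C:6]1=[C:3](c2ccccc2Cl)[C@@H:8]2O[C@H:5]1[CH:2]=[CH:9]2>>COC(=O)[C:6]#[C:3]c1ccccc1Cl.o1[cH:8][cH:9][cH:2][cH:5]1`. As drawn, from left to right, this step is a retro-Diels-Alder loss of an alkyne from a 7-oxanorbornadiene to a furan.

The left side is a single molecule: a six-membered carbon ring spanned by an oxygen bridge. C6 and C3 are joined by a double bond in that ring, and each of them carries a substituent. C6 bears a methyl ester, attached through its carbonyl carbon. C3 bears a phenyl ring with a chlorine ortho to the point of attachment. C8 and C5 are the two bridgehead carbons, each with one hydrogen and a bond to the bridging oxygen. The other ring double bond, C9-C2, has one hydrogen at each end.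

The right side holds two molecules. One is an alkyne built from C6 and C3, with a different group at each end: a methyl propiolate with the chlorinated aryl ring on its far carbon. The other is furan, a five-membered ring of one oxygen and four carbons, and it holds C8, C9, C2 and C5.

Two bonds break: C8-C3, which ties a bridgehead to the aryl-bearing carbon, and C5-C6, which ties the other bridgehead to the ester-bearing carbon. No new pair of atoms becomes bonded. C6-C3 is double on the left and triple on the right. In the furan, C8-C9 rises to a double bond, C2-C5 rises to a double bond, and C9-C2 drops to a single bond.

Geometries, harmonic frequencies and energies are all computed at B3LYP-D3(BJ)/def2-SVP in the gas phase; both reaction energies are taken between the separate, relaxed molecules of the two sides, the reactant side's energy being taken off the product side's; in this class one molecule becomes two; free energies are for ideal gases at 298.15 K, each species at 1 atm. This step's reaction energy: 17.4 kcal/mol in electronic energy, 0.0 kcal/mol in free energy; the correction is -17.4 kcal/mol. The entropy term alone comes to -15.4 kcal/mol: two molecules move and turn freely where one did, and what was vibration is now free motion; beside the entropy term stands -2.0 kcal/mol of zero-point energy and thermal enthalpy. Across all classes, over 8,144 computed steps in which one molecule becomes two (none larger than 24 non-hydrogen atoms), the corrections have their median at -15.1 kcal/mol; -17.1 kcal/mol to -13.3 kcal/mol holds four in five; a step of an unknown class can go by this: take 15.1 kcal/mol off its electronic reaction energy, give or take 2.0 kcal/mol. The margin is too narrow for some kinds of splitting, though, which take off about 18 kcal/mol. -15.6 kcal/mol is the median correction of 242 counted steps of this one class; four in five of them lie from -17.3 kcal/mol to -14.8 kcal/mol; the step told here stands under that range. Knowing the class sharpens the estimate: take 15.6 kcal/mol off the electronic reaction energy of a further step to reach the one in free energy, margin 1.7 kcal/mol, that range's farthest reach from its median; it is the correction's spread that the margin measures: how accurate the reaction energy is at this level is another matter. For this step the count of molecules alone leads to 2.3 kcal/mol, the calculation to 0.0 kcal/mol: a gap of 2.3 kcal/mol, outside the count's margin of 2.0 kcal/mol. The class's rule, worked likewise: 17.4 kcal/mol less 15.6 kcal/mol gives 1.8 kcal/mol, 1.8 kcal/mol from the computed 0.0 kcal/mol, outside the class's margin of 1.7 kcal/mol; of the two the class's rule lands nearer.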